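`CO[C@H:1]1[C:6](=O)[CH:7]=[C:9]1Oc1ccccc1`

Take the reactant as drawn, and begin with what hangs on it. The molecule is built on a four-membered ring of carbon atoms. C1 carries a methoxy group and one hydrogen. Its ring neighbours are C6, the carbonyl carbon, and C9. C9 carries a phenoxy group and is double-bonded to C7. C7 carries one hydrogen and closes the ring through its single bond to C6. You can see, then, that the two oxygen-linked groups sit on neighbouring ring atoms, and that the carbonyl group stands right next to the methoxy-bearing carbon.

Here is the step, with the reacting atoms labelled: `CO[C@H:1]1[C:6](=O)[CH:7]=[C:9]1Oc1ccccc1>>CO/[CH:1]=[C:9](\Oc1ccccc1)[CH:7]=[C:6]=O`. The step drawn here, read from left to right, is an electrocyclic ring opening of a cyclobutenone to a vinylketene.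

What has to change? Compare the two sides atom by atom. C6-C1 breaks, and it is the only bond that does. No new bond appears between atoms that were apart. The four former ring carbons stay joined as an open chain, running from C1 through C9 and C7 to C6. C6-C7 rises to a double bond. C6 then has two double bonds, one to C7 and one to its oxygen. C9-C1 rises to a double bond as well, and C7-C9 drops to a single bond. The methoxy and phenoxy groups stay on their carbons, and those two carbons now share a double bond.

What would you say from these structures alone? The forecaster pictured a twisting of the ring ends while C6-C1 stretches. It expected this motion to run over one saddle point, with no intermediate hidden along the way. The forecaster argued that a methoxy group on the carbon whose bond is cleaving should stabilise the developing electron deficiency. It reasoned that this should lower the barrier. The forecaster expected the transition state to lie roughly midway along the path, with the breaking bond stretched and the twist still incomplete.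

Now follow the path from the reactant end. One convention comes with every energy from here on: unless something else is named, an energy here is an electronic energy at B3LYP-D3(BJ)/def2-SVP in the gas phase, and a barrier is counted from the minimum at the reactant end of the path. For the bonds, the bond orders are of Wiberg's kind, in the IAO basis and the charges are IAO charges. How does the path run as a whole? The blind forecast that the path would run in one stage holds: the path has a single stage.

What is there to look at along the way? Keep your eye on C6-C1, the bond that breaks, and read two things at each stop: its length and its bond order. Here is a stop on the way up. At 26% of the stretch of the path in which the bonds change the electronic energy at B3LYP-D3(BJ)/def2-SVP in the gas phase is 12.9 kcal/mol above the minimum at the reactant end of the path, with C6-C1 at 1.79 Å (bond order 0.73).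

Next comes the top of the path. Where is the transition state? The transition state lies at 51% of the stretch of the path in which the bonds change. And how high is it? The calculation arrives at a barrier of 20.3 kcal/mol in electronic energy above the minimum at the reactant end of the path at B3LYP-D3(BJ)/def2-SVP in the gas phase. Beside it stands a barrier of 25.2 kcal/mol in electronic energy above the minimum at the reactant end of the path at ωB97M-V/def2-TZVP//B3LYP-D3(BJ)/def2-SVP in the gas phase. On the height of the climb, the blind forecast of 24.0 kcal/mol for the barrier in electronic energy above the minimum at the reactant end of the path at B3LYP-D3(BJ)/def2-SVP in the gas phase came out 3.7 kcal/mol too high. The blind forecast that the transition state would be central holds: judged by how far the bond changes have come, the transition state is central.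

Now cross the top and look at the same bond on the other side. How much of C6-C1 is left there? At 76% of the stretch of the path in which the bonds change the electronic energy at B3LYP-D3(BJ)/def2-SVP in the gas phase is 14.1 kcal/mol above the minimum at the reactant end of the path, with C6-C1 at 2.47 Å (bond order 0.11). The point at 76% of that stretch is not the path's end: its energy stands 13.7 kcal/mol above the minimum at the product end of the path. The step as a whole comes with a 0.4 kcal/mol reaction energy in electronic energy between the minima at the two ends of the path at B3LYP-D3(BJ)/def2-SVP in the gas phase.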